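What has to break and what has to form when `C=[C:4]1[O:3][C:1](=O)[C@@:9]1(C)c1ccccn1>>C=[C:4]=[C:9](C)c1ccccn1.O=[C:1]=[O:3]` runs from left to right?

As drawn, from left to right, this step is a loss of carbon dioxide from a 4-alkylidene beta-lactone to an allene.

Start with the bonds, by their labels. C9-C1 breaks and O3-C4 breaks. C9-C4 rises to a double bond, and C1-O3 rises to a double bond. No bond forms between atoms that were unconnected: all four labels name pairs already bonded in the reactant.

Now look at where those labels sit. The reactant `C=[C:4]1[O:3][C:1](=O)[C@@:9]1(C)c1ccccn1` holds a four-membered ring of C1, O3, C4 and C9, and the four ring bonds are the four bonds just named, so every bond of the ring changes. C1 is a carbonyl carbon: it carries a double-bonded oxygen outside the ring and has single bonds to O3 and C9. O3 is the ring oxygen, joined to C1 and C4. C4 carries a double bond to a methylene end outside the ring and has single bonds to O3 and C9. C9 is a quaternary carbon and a stereocentre as drawn: besides C1 and C4 it bears a methyl group and a pyridine ring, attached through the ring carbon next to the nitrogen. Neither of these two groups has a bond on the list of changes.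

The ring is gone on the right, and two molecules stand there. In `C=[C:4]=[C:9](C)c1ccccn1`, C4 has double bonds to the methylene carbon and to C9. In `O=[C:1]=[O:3]`, C1 has double bonds to O3 and to its carbonyl oxygen.

Geometries from B3LYP-D3(BJ)/def2-SVP; on them electronic energies in the gas phase, barriers from the reactant at its lowest located minimum. From B3LYP-D3(BJ)/def2-SVP to B3LYP-D3(BJ)/def2-TZVP this step's barrier goes from 47.6 kcal/mol to 44.2 kcal/mol: by -3.4 kcal/mol. In its class, 39 steps computed alike, the same change comes to -3.7 kcal/mol in the median and to between -4.1 kcal/mol and -3.1 kcal/mol in eight of ten: this step lies inside that span. The barrier at B3LYP-D3(BJ)/def2-SVP with the class's median added came within 0.6 kcal/mol of the barrier at B3LYP-D3(BJ)/def2-TZVP in eight of ten or more of these steps: allow for as much on a next step of the class. For this step too the sum came within the allowance: 43.9 kcal/mol, 0.3 kcal/mol from its barrier at B3LYP-D3(BJ)/def2-TZVP; without the median added the miss is 3.4 kcal/mol; this step is itself among the 39 steps counted. On the same geometries the more reliable ωB97M-V/def2-TZVP gives this step a barrier of 51.4 kcal/mol.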